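The question is how high the barrier of the step `C[C:7](C)=[N+:3]=[N-:9].C/[CH:6]=[CH:8]/C1OCCO1>>C[C:7]1(C)[N:3]=[N:9][C@@H:8](C2OCCO2)[C@@H:6]1C` stands and what its transition state looks like. The forecaster could see the structures, the bonds that change, the level and the medium, and it could see no number of the calculation. The step drawn here, read from left to right, is a 1,3-dipolar cycloaddition of a diazo compound to an alkene. Partner A is `C[C:7](C)=[N+:3]=[N-:9]`, which bears N3, C7 and N9, and partner B is `C/[CH:6]=[CH:8]/C1OCCO1`, which bears C6 and C8. C7 carries two methyl groups, and N3 stands between C7 and N9. C6 carries a methyl group, and C8 carries the cyclic acetal. In the drawn product C7-C6 and N9-C8 are new bonds, and a ring of five atoms closes.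

The forecaster reasoned that the two methyl groups would make C7 the nucleophilic end of partner A. It judged partner B to be an essentially unactivated alkene. The forecaster expected the weak pull of the acetal oxygens on C8 to bring C7-C6 on faster than N9-C8. It also expected the substitution at C7 and C6 to hold C7-C6 somewhat longer. From this the forecaster pictured a moderately uneven transition state with C7-C6 the shorter contact of the two.

For the barrier the forecaster reasoned that an unactivated alkene would bring a real electronic cost. It expected a further cost in free energy for ordering the two partners into a cycle. The lost pi bond of partner B and the lost diazo conjugation should be only partly paid back at the transition state. The forecaster thought the bond distances would stay well above their final values. It concluded that the transition state would lie in the central region of the path.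

In the calculation the path has a single stage, and the saddle point carries a single imaginary frequency of 416i cm-1. The optimised structure has C7-C6 measuring 2.28 Å at the transition state. The forecast of 2.30 Å for C7-C6 is 0.02 Å longer than the calculated value and counts as a hit. The other new contact comes out as N9-C8 measuring 2.28 Å. The forecast of 2.45 Å for N9-C8 is 0.17 Å longer than the calculated value. Both contacts end in the ring, with C7-C6 measuring 1.56 Å at the product end of the path and N9-C8 measuring 1.48 Å.

Next comes the height of the barrier. Unless something else is named, an energy here is a free energy (low modes after Grimme, 1 M) at ωB97M-V/def2-TZVP on geometries from B3LYP-D3(BJ)/def2-SVP in the gas phase and a barrier is counted from the complex of the two partners. Level after level on the same structures (the saddle point and the minima on both sides, from B3LYP-D3(BJ)/def2-SVP), the barrier in free energy (low modes after Grimme, 1 M) above the complex of the two partners in the gas phase reads 17.2 kcal/mol at B3LYP-D3(BJ)/def2-SVP, 18.4 kcal/mol at B3LYP-D3(BJ)/def2-TZVP, 18.1 kcal/mol at M06-2X/6-311+G(d,p), 17.1 kcal/mol at PBE0-D3(BJ)/def2-TZVP and 18.7 kcal/mol at ωB97M-V/def2-TZVP. The blind forecast of 24.0 kcal/mol for the barrier in free energy (low modes after Grimme, 1 M) above the complex of the two partners at ωB97M-V/def2-TZVP//B3LYP-D3(BJ)/def2-SVP in the gas phase lies 5.3 kcal/mol over the calculated value. For the whole step the calculation gives a reaction energy that comes to -32.2 kcal/mol in free energy (low modes after Grimme, 1 M) between the minima at the two ends of the path at ωB97M-V/def2-TZVP//B3LYP-D3(BJ)/def2-SVP in the gas phase.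

How far has the step come at the saddle point? The charges are IAO charges and the bond orders are of Wiberg's kind, in the IAO basis, at B3LYP-D3(BJ)/def2-SVP. Partner A has given up 0.11 e of charge at the transition state, and partner B has taken up 0.11 e of charge at the transition state. The new contacts appear as C7-C6 with a bond order of 0.33 at the transition state and N9-C8 with a bond order of 0.28. Of the bonds present in the partners, the structure shows C7-N3 with a bond order of 1.25, C6-C8 with a bond order of 1.56 and N3-N9 with a bond order of 2.27. In terms of progress, C7-C6 stands at 34% of its change in bond order, and N9-C8 stands at 28% of its change in bond order. On average the two forming bonds stand at 31% of their change in bond order. The blind forecast that the transition state would be central does not hold: the saddle point is early.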